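Take the reaction as drawn, `Cl[C:3]#[CH:1].C[S:7][OH:9]>>C[S@@:7](/[CH:1]=[CH:3]/Cl)=[O:9]`, and look at what sits on the reacting atoms. In the alkyne, C3 carries a chlorine and C1 carries its hydrogen. In the other molecule, S7 carries a methyl group and is joined to O9, and O9 carries H9. What has to change? On the right, S7 is bonded to C1 and the former H9 sits on C3, so the C1-S7 bond forms, the C3-H9 bond forms, and the O9-H9 bond breaks. Two bonds form, then, and one breaks. The step drawn here, read from left to right, is a syn addition of a sulfenic acid to an alkyne over five centres, giving the vinyl sulfoxide.

Where do the structures come from? The saddle point and the minima on both sides were optimised at B3LYP-D3(BJ)/def2-SVP, and every other level you meet today is a single point on those geometries. That leaves you two open questions. How high is the barrier at each level? And how far apart do the numbers lie from one level to another?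

Unless the sentence names something else, read every energy as electronic energy at B3LYP-D3(BJ)/def2-SVP in the gas phase and every barrier as measured from the separated molecules. Start with the level that found the structures. For the saddle point, the calculation gives a barrier of 8.0 kcal/mol in electronic energy above the separated molecules at B3LYP-D3(BJ)/def2-SVP in the gas phase. Across the whole step you get a -32.3 kcal/mol reaction energy in electronic energy between the separate, relaxed molecules of the two sides at B3LYP-D3(BJ)/def2-SVP in the gas phase.

Now go through the other names one at a time, and keep your eye on the sign of each shift. What does the saddle point cost you at the next name? The answer is a barrier of 6.1 kcal/mol in electronic energy above the separated molecules at PBE0-D3(BJ)/def2-SVP//B3LYP-D3(BJ)/def2-SVP in the gas phase. Across the step stands a -36.5 kcal/mol reaction energy in electronic energy between the separate, relaxed molecules of the two sides at PBE0-D3(BJ)/def2-SVP//B3LYP-D3(BJ)/def2-SVP in the gas phase. Going from B3LYP-D3(BJ)/def2-SVP to PBE0-D3(BJ)/def2-SVP//B3LYP-D3(BJ)/def2-SVP, in electronic energy in the gas phase, lowers the barrier, counted from the separated molecules, by 1.9 kcal/mol.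

Move on. Here you read a barrier of 13.0 kcal/mol in electronic energy above the separated molecules at M06-2X/6-31G(d)//B3LYP-D3(BJ)/def2-SVP in the gas phase. The two sides are separated by a -33.6 kcal/mol reaction energy in electronic energy between the separate, relaxed molecules of the two sides at M06-2X/6-31G(d)//B3LYP-D3(BJ)/def2-SVP in the gas phase. Going from B3LYP-D3(BJ)/def2-SVP to M06-2X/6-31G(d)//B3LYP-D3(BJ)/def2-SVP, in electronic energy in the gas phase, raises the barrier, counted from the separated molecules, by 5.0 kcal/mol.

Now keep the same name in front and put another basis set behind it. What do you read now? The saddle point comes with a barrier of 14.5 kcal/mol in electronic energy above the separated molecules at M06-2X/def2-TZVP//B3LYP-D3(BJ)/def2-SVP in the gas phase. For the step you have a -34.7 kcal/mol reaction energy in electronic energy between the separate, relaxed molecules of the two sides at M06-2X/def2-TZVP//B3LYP-D3(BJ)/def2-SVP in the gas phase. Going from B3LYP-D3(BJ)/def2-SVP to M06-2X/def2-TZVP//B3LYP-D3(BJ)/def2-SVP, in electronic energy in the gas phase, raises the barrier, counted from the separated molecules, by 6.5 kcal/mol.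

One name remains, with two basis sets, and you take them in turn. The calculation returns a barrier of 15.8 kcal/mol in electronic energy above the separated molecules at ωB97X-D/6-311+G(d,p)//B3LYP-D3(BJ)/def2-SVP in the gas phase. Across the step stands a -31.2 kcal/mol reaction energy in electronic energy between the separate, relaxed molecules of the two sides at ωB97X-D/6-311+G(d,p)//B3LYP-D3(BJ)/def2-SVP in the gas phase. Going from B3LYP-D3(BJ)/def2-SVP to ωB97X-D/6-311+G(d,p)//B3LYP-D3(BJ)/def2-SVP, in electronic energy in the gas phase, raises the barrier, counted from the separated molecules, by 7.8 kcal/mol.

What stands at the last entry? You find a barrier of 14.0 kcal/mol in electronic energy above the separated molecules at ωB97X-D/def2-TZVP//B3LYP-D3(BJ)/def2-SVP in the gas phase. The two sides are separated by a -39.3 kcal/mol reaction energy in electronic energy between the separate, relaxed molecules of the two sides at ωB97X-D/def2-TZVP//B3LYP-D3(BJ)/def2-SVP in the gas phase. Going from B3LYP-D3(BJ)/def2-SVP to ωB97X-D/def2-TZVP//B3LYP-D3(BJ)/def2-SVP, in electronic energy in the gas phase, raises the barrier, counted from the separated molecules, by 6.0 kcal/mol.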